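The groups at the reacting atoms can be read off the drawing of the step: `[CH:7]#[N+:8][NH-:9].C1COC([C:6]#[N:1])O1>>C1COC([c:6]2[nH:9][n:8][cH:7][n:1]2)O1`. As drawn, from left to right, this step is a 1,3-dipolar cycloaddition of a nitrile imine to a nitrile. In `[CH:7]#[N+:8][NH-:9]` each end of the three-atom chain carries one hydrogen atom and no other group: C7 is a terminal carbon triply bonded to N8, which bears the positive formal charge, and N9, singly bonded to N8, bears the negative one. The partner `[N:1]#[C:6]C1OCCO1` is a saturated five-membered ring of two oxygen atoms and three carbon atoms. Its cyano group stands on the ring carbon between the two oxygen atoms, a carbon that also bears one hydrogen atom. C6 is the cyano carbon, bonded to that ring carbon, and N1 is the cyano nitrogen, with no other substituent. C7 bonds to N1, and N9 bonds to C6. These two new bonds, C7-N1 and N9-C6, close a five-membered triazole ring that carries no formal charges: C7 now bears its hydrogen and two ring nitrogens, N9 bears its hydrogen, and C6 bears the oxygen-containing ring. Barriers from the separated molecules, in electronic energy, in the gas phase, on geometries optimised at B3LYP-D3(BJ)/def2-SVP. This step's barrier reads 4.2 kcal/mol at B3LYP-D3(BJ)/def2-SVP and 7.0 kcal/mol at ωB97M-V/def2-TZVP, a move by +2.8 kcal/mol. The class's own record, 39 steps computed alike: a median move of +3.8 kcal/mol, eight of ten from +2.6 kcal/mol to +4.9 kcal/mol: this step lies inside that span. For a next step computed alike expect the barrier at ωB97M-V/def2-TZVP within 1.2 kcal/mol of its barrier at B3LYP-D3(BJ)/def2-SVP plus the class's median: in the class itself that held for eight of ten or more of the steps. If nothing is added, this step's barrier at B3LYP-D3(BJ)/def2-SVP is 2.8 kcal/mol off the one at ωB97M-V/def2-TZVP; the class's median added gives a sum of 8.0 kcal/mol, 1.0 kcal/mol away: within the allowance. This step is one of the 39 steps counted.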